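`C[N:4]=[N+:7]=[N-:6].COc1ccc(S(=O)(=O)[C:1]#[N:3])cc1`

The bonds to make are N4-C1 and N6-N3, and both can be read off the labelled reaction `C[N:4]=[N+:7]=[N-:6].COc1ccc(S(=O)(=O)[C:1]#[N:3])cc1>>COc1ccc(S(=O)(=O)[c:1]2[n:4](C)[n:7][n:6][n:3]2)cc1`. The step drawn here, read from left to right, is a 1,3-dipolar cycloaddition of an organic azide to a cyano group.

One partner, `C[N:4]=[N+:7]=[N-:6]`, is methyl azide: a chain of three nitrogens, N4, N7 and N6, with a methyl group on N4. As drawn, N7 carries a formal plus charge, N6 carries a formal minus charge, and N4-N7 and N7-N6 are both double bonds. The other partner, `COc1ccc(S(=O)(=O)[C:1]#[N:3])cc1`, is a sulfonyl cyanide. Its cyano group is C1 joined to N3 by a triple bond, and C1 is attached to the sulfur of a sulfonyl group with its two oxygens. That sulfur also holds a benzene ring, which has a methoxy group on the ring carbon opposite the sulfur.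

The two ends of the azide chain meet the two ends of the cyano group. N4, the nitrogen with the methyl group, bonds to C1, and the terminal N6, which has nothing else on it, bonds to N3. The product, `COc1ccc(S(=O)(=O)[c:1]2[n:3][n:6][n:7][n:4]2C)cc1`, has a new five-membered tetrazole ring, in which the old triple bond C1-N3 and the azide's N4-N7 and N7-N6 are now ring bonds. In that ring, C1 bears the sulfonyl group and N4 bears the methyl group.

Gas phase, electronic energies, barriers from the separated molecules; the geometries come from B3LYP-D3(BJ)/def2-SVP. 8.3 kcal/mol at B3LYP-D3(BJ)/def2-SVP, 15.1 kcal/mol at B3LYP-D3(BJ)/def2-TZVP: this step's barrier moves by +6.8 kcal/mol between the two. The moves of 31 steps computed alike in its class have the median +5.4 kcal/mol; the middle eight tenths reach from +4.5 kcal/mol to +7.5 kcal/mol: this step lies inside that span. Take what B3LYP-D3(BJ)/def2-SVP gives for the barrier of a next step computed alike, add the class's median, and the result estimates the B3LYP-D3(BJ)/def2-TZVP barrier within an allowance of 2.1 kcal/mol: among the steps counted the allowance covered eight of ten or more. Taken as it is, this step's barrier at B3LYP-D3(BJ)/def2-SVP misses the one at B3LYP-D3(BJ)/def2-TZVP by 6.8 kcal/mol; with the median added the sum reads 13.7 kcal/mol and misses by 1.4 kcal/mol: within the allowance. None of the 31 steps counted is this step.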